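`C[Si](C)(C)[CH:7]=[N+:1]=[N-:2].FC(F)[C:6]#[CH:4]>>C[Si](C)(C)[C@@H:7]1[N:1]=[N:2][C:6](C(F)F)=[CH:4]1`

`CC(=O)[CH:7]=[N+:1]=[N-:2].FC(F)[C:6]#[CH:4]>>CC(=O)[C@H:7]1[N:1]=[N:2][C:6](C(F)F)=[CH:4]1`

As drawn, from left to right, either reaction is a 1,3-dipolar cycloaddition of a diazo compound to an alkyne.

The single change between the two structures is the group on C7: a trimethylsilyl group in the trimethylsilyl member, an acetyl group in the acetyl member. In each member, one reactant is a diazo compound in which C7 carries one hydrogen and that group, and is double-bonded to N1. N1 bears the formal positive charge, and the terminal nitrogen N2 bears the formal negative charge. The other reactant is the same in both members: a terminal alkyne whose C4 carries a hydrogen and whose C6 carries a difluoromethyl group. Two bonds form, C7-C4 and N2-C6, and they close a ring of the five atoms C7, N1, N2, C6 and C4. No bond breaks outright. C7-N1 drops to a single bond, and C4-C6 drops from a triple to a double bond. The changed group stands directly on C7, an atom that gains a bond. Each product is a neutral ring with a nitrogen-nitrogen double bond and a double bond from C6 to C4; C7 is its saturated ring carbon, bearing one hydrogen and the trimethylsilyl or acetyl group, and the difluoromethyl group stays on C6.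

The two barriers have one kind of zero: the separated molecules; each structure is the one optimised in the gas phase, and the solvent model is laid on it by a single point; two barriers that lie 1.0 kcal/mol or less apart count as too close to call; electronic energy and the level B3LYP-D3(BJ)/def2-SVP hold for every barrier here.

In the gas phase one finds a barrier of 8.8 kcal/mol for the trimethylsilyl member and of 11.8 kcal/mol for the acetyl member; the trimethylsilyl member's is the lower by 3.0 kcal/mol.

In a conductor-like polarizable continuum model of acetonitrile the calculation gives 9.2 kcal/mol for the trimethylsilyl member and 14.0 kcal/mol for the acetyl member; the gap is 4.8 kcal/mol, and the lower barrier is the trimethylsilyl member's.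

With the change of medium the trimethylsilyl member's barrier moves by +0.4 kcal/mol and the acetyl member's by +2.2 kcal/mol; the gap, the acetyl member's barrier less the trimethylsilyl member's, goes from +3.0 kcal/mol to +4.8 kcal/mol: a move of 1.8 kcal/mol.

With 326 pairs of 312 reactions of this class counted, a barrier's move has a median size of 1.5 kcal/mol, a gap's move one of 0.6 kcal/mol, and eight of ten gaps move by no more than 1.4 kcal/mol; 225 of the pairs have a gap that is called in the gas phase: in the conductor-like model of acetonitrile the order is kept in 203 of these, turned round in 1 and too close to call in 21; this pair is among those counted.

For a further pair of this class, the gap in the gas phase stands for the gap in the conductor-like model of acetonitrile, give or take 1.4 kcal/mol in eight cases of ten; a single barrier is another matter: its median move, 1.5 kcal/mol, is at least twice the gap's, 0.6 kcal/mol; these numbers leave aside how near the continuum model comes to the truth.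

The gap of this pair moves by 1.8 kcal/mol, which lies beyond the 1.4 kcal/mol of eight in ten; the trimethylsilyl member has the lower barrier in the gas phase and in the conductor-like model of acetonitrile alike: the order holds.

How often such an estimate holds was counted on some computed cases of the class; for further cases it may hold less often.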